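Start with what is drawn: `CO[C:2](=[CH2:7])[O:5][CH2:1][C:6](c1ccc(C#N)cc1)=[CH2:9]>>CO[C:2]([CH2:7][CH2:9][C:6](c1ccc(C#N)cc1)=[CH2:1])=[O:5]`. Go along the chain of reacting atoms. C7 is a bare methylene end, double-bonded to C2. C2 carries a methoxy group and is also bonded to O5, so it has two oxygens on it. O5 is joined to C1, a methylene group, and C1 sits on C6. C6 carries the para-cyanophenyl ring and is double-bonded to C9, the other bare methylene end. The substituents sit on C2 and C6, and neither C7 nor C9 carries one. The cyano group stands on the ring, and no reacting atom carries it.

On the product side, `[CH2:1]=[C:6]([CH2:9][CH2:7][C:2](=[O:5])OC)c1ccc(C#N)cc1`, C7 and C9 are bonded to each other and C2 is the carbon of an ester group. The drawn change goes like this: C7-C9 forms and O5-C1 breaks. C2-O5 rises to a double bond, and C1-C6 rises to a double bond. C7-C2 drops to a single bond, and C6-C9 drops to a single bond. In the product C1 is the methylene end on C6, beside the aryl ring, and C7 and C9 are the two methylene links between the ester carbon and C6.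

There is no fork in the bonds: both paths make and break the same ones. The fork is in the shape. On each path the reacting atoms C7, C2, O5, C1, C6 and C9 form a ring of six atoms at the transition state. On the chair path these six lie roughly as in the chair form of cyclohexane, on the boat path roughly as in its boat form.

Now a blind forecast from the structures alone. The forecaster reasoned that the bare ends C7 and C9 would spare the boat the penalty that substituents there would bring. It thought that the gap would therefore be smaller than in heavily substituted systems. The forecaster argued that the chair would still have less eclipsing, though it mistakenly placed the boat's eclipsing along C2-O5 and C1-C6 rather than along O5-C1 and C7-C9. It reasoned that the boat would bring the methoxy group on C2 and the aryl-bearing C6 into an eclipsed-like relationship across the ring. The forecaster expected that the chair path would have the lower barrier, and it guessed a definite size for the gap.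

What follows is electronic energy at ωB97M-V/def2-TZVP on geometries from B3LYP-D3(BJ)/def2-SVP in the gas phase, with each barrier counted from the reactant at its lowest located minimum, wherever nothing else is named. On the order of the two barriers, the blind forecast that the chair path would have the lower barrier holds: the barrier in electronic energy above the reactant at its lowest located minimum at ωB97M-V/def2-TZVP//B3LYP-D3(BJ)/def2-SVP in the gas phase on the chair path, 22.4 kcal/mol, is lower than that on the boat path, 26.7 kcal/mol. The blind forecast of 3.0 kcal/mol for the gap by which the chair path would lie below the other, both barriers taken in electronic energy above the reactant at its lowest located minimum at ωB97M-V/def2-TZVP//B3LYP-D3(BJ)/def2-SVP in the gas phase, came out 1.3 kcal/mol too small, which counts as a hit.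

The chair path is favoured over the boat path, of the paths computed. As a plain difference, the barrier in electronic energy above the reactant at its lowest located minimum at ωB97M-V/def2-TZVP//B3LYP-D3(BJ)/def2-SVP in the gas phase of the boat path lies 4.3 kcal/mol above that of the chair path.

What about the far end of the profile? Both paths reach the same product, drawn above. The reaction energy in electronic energy between the reactant and the product, each at its lowest located minimum at ωB97M-V/def2-TZVP//B3LYP-D3(BJ)/def2-SVP in the gas phase on the chair path, -37.0 kcal/mol, and that on the boat path, -37.2 kcal/mol, are about the same.

The next place to look is the two saddle points. By bond order is meant the Wiberg bond order in the IAO basis, by charge the IAO charge, at B3LYP-D3(BJ)/def2-SVP. Where on the path do they stand? The transition state is early in both paths. How far has the new bond C7-C9 come at each? The share of its change in bond order that C7-C9 has made at the chair transition state, 31%, is smaller than that at the boat transition state, 37%. And the bond that breaks? The two paths are about the same in the share of its change in bond order that O5-C1 has made and the charge on C9, all at the transition state. Comparing the two drawn bonds on the boat path, at the boat transition state, O5-C1 and C7-C9 are about equally far along.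

Then the charges on the atoms of the two drawn bonds. The charge on C7 at the chair transition state, -0.35 e, is more positive than that at the boat transition state, -0.38 e. The chair structure has O5 with a charge of -0.43 e at the chair transition state and C1 with a charge of -0.10 e. The boat structure has O5 with a charge of -0.41 e at the boat transition state and C1 with a charge of -0.08 e.

One more pair of barriers belongs in these notes. The barrier in electronic energy above the reactant at its lowest located minimum at B3LYP-D3(BJ)/def2-SVP in the gas phase on the chair path, 18.3 kcal/mol, is lower than that on the boat path, 20.9 kcal/mol.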